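A: Start with what the forecaster could see: the structures, the bonds that change, the level and the medium. It could see no number from the calculation. The step in front of it was `C[N:2]([NH2:8])[CH2:6][CH:9]=O>>C[N:2]=[CH2:6].O=[CH:9][NH2:8]`.

B: What can anyone read off that drawing?

A: N2 carries the methyl group, the amino nitrogen N8 and the methylene carbon C6. C6 is joined to the aldehyde carbon C9. The fragments are `[CH2:6]=[N:2]C`, which holds N2 and C6, and `[NH2:8][CH:9]=O`, which holds N8 and C9. So N8-C9 forms, C6-C9 and N2-N8 break, and C6-N2 rises to a double bond. The reacting atoms N2, C6, C9 and N8 form a ring of four atoms at the transition state.

B: What did the forecaster make of that ring?

A: It reasoned that all of this would happen in one motion. The forecaster thought that overlap in a nearly square ring would be poor. It expected the old bonds to stretch far before the new one gained strength.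

B: Was there any help to set against that?

A: The forecaster reasoned that the lone pair of N8 could add to the electrophilic carbonyl carbon C9. It expected the lone pair on N2 to push into the forming double bond to C6. That help should bring the barrier under that of a purely nonpolar shift. The forecaster judged that two bonds would still have to break nearly at once.

B: And the geometry it pictured for the saddle point?

A: N2-N8 was expected to be stretched past its normal length and still unsevered. N8-C9 was expected to be partly formed and somewhat longer than in the product.

B: Where did it think the saddle point would fall along the path?

A: The forecaster reasoned that two stable unsaturated products would make the step exothermic. It expected the transition state to lie near the middle of the path.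

B: Now the calculation. What sort of stationary point comes out?

A: The saddle point carries a single imaginary frequency of 651i cm-1. Take the nitrogen-nitrogen bond, which starts with N2-N8 at 1.41 Å at the reactant end of the path. The optimised saddle point has N2-N8 at 1.92 Å at the transition state. The forecast of 1.95 Å for N2-N8 is 0.03 Å longer than the calculated value and counts as a hit.

B: And the new bond?

A: The path ends with N8-C9 at 1.35 Å at the product end of the path. Back at the saddle point, the structure has N8-C9 at 1.56 Å at the transition state. The forecast of 1.80 Å for N8-C9 is 0.24 Å longer than the calculated value.

B: The carbon-carbon bond was left out of the forecast. What does it do?

A: The computed path takes it from C6-C9 at 1.52 Å at the reactant end of the path to C6-C9 at 1.74 Å at the transition state.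

B: How high is the pass, then?

A: The level is ωB97M-V/def2-TZVP//B3LYP-D3(BJ)/def2-SVP in the gas phase and the energies are given in electronic energy, unless something else is named; a barrier is counted from the minimum at the reactant end of the path. The climb comes out as a barrier of 62.5 kcal/mol in electronic energy above the minimum at the reactant end of the path at ωB97M-V/def2-TZVP//B3LYP-D3(BJ)/def2-SVP in the gas phase. The blind forecast of 48.0 kcal/mol for the barrier in electronic energy above the minimum at the reactant end of the path at ωB97M-V/def2-TZVP//B3LYP-D3(BJ)/def2-SVP in the gas phase lies 14.5 kcal/mol under the calculated value.

B: And the balance of the whole step?

A: Next comes a -24.7 kcal/mol reaction energy in electronic energy between the minima at the two ends of the path at ωB97M-V/def2-TZVP//B3LYP-D3(BJ)/def2-SVP in the gas phase.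

B: How far have the bonds come at the top?

A: The bond orders are of Wiberg's kind, in the IAO basis and the charges are IAO charges, at B3LYP-D3(BJ)/def2-SVP. The saddle point has N8-C9 with a bond order of 0.80 at the transition state, C6-C9 with a bond order of 0.65 and N2-N8 with a bond order of 0.51. The bond to the methylene carbon appears as C6-N2 with a bond order of 1.20. The bond order of N2-N8 at the transition state, 0.51, is smaller than that of C6-C9, 0.65.

B: Bond orders alone say little. What about the way covered?

A: N8-C9 has covered 63% of the way to its product bond order at the transition state. For the carbon-carbon bond, C6-C9 has covered 33% of the way to its product bond order. For the nitrogen-nitrogen bond, N2-N8 has covered 52% of the way to its product bond order. At the transition state, C6-C9 is less advanced than N8-C9, and at the transition state, C6-C9 is less advanced than N2-N8. The blind forecast that the old bonds would stretch far before the new one gained strength does not hold.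

B: Which bond carries the imaginary mode?

A: Of the stretching of the three forming and breaking bonds in the imaginary mode, N2-N8 makes up 57%.

B: The carbon-carbon bond?

A: Of the stretching of the three forming and breaking bonds in the imaginary mode, C6-C9 makes up 33%.

B: And the new bond?

A: Of the stretching of the three forming and breaking bonds in the imaginary mode, N8-C9 makes up 9%.

B: Is there any sequence along the path?

A: Along the path N8-C9 changes before C6-C9. Even so, the path has a single stage, with a synchronicity of 0.83 at the transition state.

B: Where does that leave the saddle point on the path?

A: On average the three forming and breaking bonds stand at 49% of their change in bond order at the transition state. The blind forecast that the transition state would be central holds: the transition state is central.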